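Start with the drawing, `C[C:6]([CH:7]=[CH2:9])=[CH2:3].c1coc(C[CH:1]=[O:2])c1>>C[C:6]1=[CH:7][CH2:9][C@@H:1](Cc2ccco2)[O:2][CH2:3]1`, and place the groups. In the five-carbon partner, C6 carries a methyl group and stands next to the methylene end C3. The other methylene end, C9, hangs on C7, which bears a hydrogen. In the other partner, C1 is the aldehyde carbon, double-bonded to O2, with a hydrogen on it and a methylene link that leads to a furan ring. That furan ring stands one carbon away from C1 and takes no part in the bonds that change.

Two bonds form: C9-C1 and C3-O2. They close a six-membered ring that contains O2. C1-O2, C9-C7 and C6-C3 each drop to a single bond, and C7-C6 rises to a double bond, which leaves the methyl group on a ring alkene carbon.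

The step drawn here, read from left to right, is a hetero-Diels-Alder reaction of a diene with a heterodienophile.

The saddle point and the minima on both sides were optimised at B3LYP-D3(BJ)/def2-SVP, and each other level is a single-point energy on those structures. At the saddle point the reacting atoms form a ring of six atoms, and the transition state is endo.

How high is the barrier for this saddle point? What happens to that number when the basis set changes, and what happens when the functional changes as well?

The setting, unless another is named: electronic energy, B3LYP-D3(BJ)/def2-SVP, the gas phase, with a barrier measured from the separated molecules.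

Begin with a change of basis set. Set against B3LYP-D3(BJ)/def2-SVP, B3LYP-D3(BJ)/6-31G(d)//B3LYP-D3(BJ)/def2-SVP lowers the barrier, counted from the separated molecules, by 1.2 kcal/mol; both barriers are in electronic energy in the gas phase.

A second basis set comes next. Set against B3LYP-D3(BJ)/def2-SVP, B3LYP-D3(BJ)/def2-TZVP//B3LYP-D3(BJ)/def2-SVP raises the barrier, counted from the separated molecules, by 3.4 kcal/mol; both barriers are in electronic energy in the gas phase.

The last level changes the functional as well as the basis set. Set against B3LYP-D3(BJ)/def2-SVP, ωB97X-D/def2-TZVP//B3LYP-D3(BJ)/def2-SVP raises the barrier, counted from the separated molecules, by 6.4 kcal/mol; both barriers are in electronic energy in the gas phase.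

Now the barriers themselves, in that order of levels. With the saddle point and the minima on both sides kept as optimised at B3LYP-D3(BJ)/def2-SVP, the barrier in electronic energy above the separated molecules in the gas phase comes to 19.3 kcal/mol at B3LYP-D3(BJ)/def2-SVP, 18.1 kcal/mol at B3LYP-D3(BJ)/6-31G(d), 22.7 kcal/mol at B3LYP-D3(BJ)/def2-TZVP and 25.7 kcal/mol at ωB97X-D/def2-TZVP.

Now the reaction energies. The starting figure is a -28.9 kcal/mol reaction energy at B3LYP-D3(BJ)/def2-SVP in the gas phase, in electronic energy, between the separate, relaxed molecules of the two sides. Next comes a -29.3 kcal/mol reaction energy at B3LYP-D3(BJ)/6-31G(d)//B3LYP-D3(BJ)/def2-SVP in the gas phase, in electronic energy, between the separate, relaxed molecules of the two sides. Then comes a -22.8 kcal/mol reaction energy at B3LYP-D3(BJ)/def2-TZVP//B3LYP-D3(BJ)/def2-SVP in the gas phase, in electronic energy, between the separate, relaxed molecules of the two sides. The last of the four is a -29.1 kcal/mol reaction energy at ωB97X-D/def2-TZVP//B3LYP-D3(BJ)/def2-SVP in the gas phase, in electronic energy, between the separate, relaxed molecules of the two sides.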